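In `N[C:7](O)=[O:1].[H]/[N:9]=[C:6](\C)N>>C[C@:6]1(N)[O:1][C@:7](N)(O)[NH:9]1`, an amino group and a hydroxyl group sit on C7, and a methyl group and an amino group sit on C6. In this step, as in every member of its class, a carbon-nitrogen bond forms, a carbon-oxygen bond forms, a carbon-nitrogen double bond becomes a single bond and a carbon-oxygen double bond becomes a single bond; the members are steps that start from two molecules, all from a public data set and recomputed here. Membership goes by the changing bonds and by which of them share an atom, not by what else the molecules bear; the largest member has 9 non-hydrogen atoms. Carbamic acid, `N[C:7](=[O:1])O`, supplies C7 as its carbonyl carbon, doubly bonded to O1. Acetamidine, `[H]/[N:9]=[C:6](\C)N`, supplies C6, doubly bonded to N9, and N9 carries one hydrogen. Each molecule brings one double bond to the step, and each of these double bonds links a carbon to a heteroatom. The imine nitrogen N9 of acetamidine bonds to the carbonyl carbon C7 of carbamic acid, so N9-C7 forms. The carbonyl oxygen O1 of carbamic acid bonds to C6 of acetamidine, so C6-O1 forms. C7-O1 drops to a single bond, and C6-N9 drops to a single bond. C6, O1, C7 and N9 are the reacting atoms, and at the saddle point they form a ring of four atoms. The product, `C[C@@:6]1(N)[NH:9][C@@:7](N)(O)[O:1]1`, is a four-membered ring in which O1 and N9 each link C6 and C7. Both carbons are now saturated ring carbons: C6 bears the methyl and amino groups, C7 the amino and hydroxyl groups, and N9 its one hydrogen. The geometries come from B3LYP-D3(BJ)/def2-SVP; the barriers, electronic energies in the gas phase, count from the separated molecules. This step's barrier reads 45.6 kcal/mol at M06-2X/def2-TZVP and 43.3 kcal/mol at ωB97M-V/def2-TZVP, a move by -2.3 kcal/mol. The class's own record, 88 steps computed alike: a median move of -1.5 kcal/mol, eight of ten from -2.3 kcal/mol to -0.9 kcal/mol: this step lies at the lower edge of that span. Take the barrier at M06-2X/def2-TZVP of a next step computed alike and add the median of its class; the barrier at ωB97M-V/def2-TZVP should lie within 0.8 kcal/mol of that: eight of ten or more of the counted steps lay inside. If nothing is added, this step's barrier at M06-2X/def2-TZVP is 2.3 kcal/mol off the one at ωB97M-V/def2-TZVP; with the median added the sum reads 44.1 kcal/mol and misses by 0.8 kcal/mol: within the allowance. This step belongs to the 88 steps counted.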